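We start with the frontier orbitals of the two molecules on the board, and we name them right away: partner A is `Cl[C:1]#[N+:7][N-:8]c1ccccc1`, which bears C1, N7 and N8, and partner B is `[CH2:4]=[N:3]C1CC1`, which bears N3 and C4. For partner A we write down the HOMO of partner A at -6.1 eV at B3LYP-D3(BJ)/def2-SVP and the LUMO of partner A at -2.4 eV at B3LYP-D3(BJ)/def2-SVP. For partner B we write down the HOMO of partner B at -6.6 eV at B3LYP-D3(BJ)/def2-SVP and the LUMO of partner B at -0.4 eV at B3LYP-D3(BJ)/def2-SVP. Which pairing of a filled orbital with an empty one has the narrower gap? On our numbers, the gap from the HOMO of partner A to the LUMO of partner B at B3LYP-D3(BJ)/def2-SVP, 5.7 eV, is larger than the gap from the HOMO of partner B to the LUMO of partner A at B3LYP-D3(BJ)/def2-SVP, 4.2 eV.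

Now let us draw the whole step: `Cl[C:1]#[N+:7][N-:8]c1ccccc1.C1CC1[N:3]=[CH2:4]>>Cl[C:1]1=[N:7][N:8](c2ccccc2)[CH2:4][N:3]1C1CC1`. The step drawn here, read from left to right, is a 1,3-dipolar cycloaddition of a nitrile imine to an imine. Two bonds form, C1-N3 and N8-C4. N3-C4 drops to a single bond. C1-N7 is drawn triple in partner A and double in the product. The product carries a five-membered ring. Let us also note the neighbours: chlorine sits on C1, a phenyl ring on N8 and a cyclopropyl group on N3, while C4 carries two hydrogens.

That leaves us with several open questions. Do the two new bonds grow in step? Where does the saddle point lie between the two ends? What does it cost to reach it, and where does the step finish?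

We begin with the geometry. The optimised transition state has lengths of 2.18 Å for C1-N3 and 2.70 Å for N8-C4 at the transition state. For comparison, the finished ring has a C1-N3 distance of 1.39 Å at the product end of the path and an N8-C4 distance of 1.46 Å.

Distances alone leave us wanting a measure of bonding, and here the charges are IAO charges and the bond orders are of Wiberg's kind, in the IAO basis, at B3LYP-D3(BJ)/def2-SVP. At the saddle point, the bond order of C1-N3 at the transition state, 0.23, is larger than that of N8-C4, 0.09. What of the bonds already present in the drawing? Here we read a C1-N7 bond order of 1.97 at the transition state, an N3-C4 bond order of 1.84 and an N7-N8 bond order of 1.41. Where does that place the structure on the path? On average the two forming bonds stand at 15% of their change in bond order, and the saddle point is early. As for the sequence, along the path N8-C4 lags behind C1-N3. The calculation also tells us that the path runs in two stages through a single transition state, with no minimum between them.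

Now we turn to energies, and we fix the convention on the board: unless something else is named, an energy here is an electronic energy at ωB97M-V/def2-TZVP on geometries from B3LYP-D3(BJ)/def2-SVP in the gas phase and a barrier is counted from the complex of the two partners. What does it cost to bend each partner into its shape at the saddle point? In the calculation, the electronic distortion energy of partner A at B3LYP-D3(BJ)/def2-SVP in the gas phase, 7.0 kcal/mol, is larger than that of partner B, 4.3 kcal/mol. Against that cost we set an electronic interaction energy of -10.0 kcal/mol between the two distorted partners at the transition state at B3LYP-D3(BJ)/def2-SVP in the gas phase.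

How high is the climb, then? The calculation puts it at a 5.4 kcal/mol barrier at ωB97M-V/def2-TZVP//B3LYP-D3(BJ)/def2-SVP in the gas phase, in electronic energy, above the complex of the two partners. And where does the step end? At the far end of the path stands a -70.1 kcal/mol reaction energy at ωB97M-V/def2-TZVP//B3LYP-D3(BJ)/def2-SVP in the gas phase, in electronic energy, between the minima at the two ends of the path.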